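For the step `FC(F)[C:5]#[N+:3][S-:4].CC(=O)O[C:6]1=[CH:2]CCC1>>CC(=O)O[C@@:6]12CCC[C@@H:2]1[S:4][N:3]=[C:5]2C(F)F`, which bonds change between which labelled atoms, and how high is its barrier?

C5-C6 and S4-C2 have to be made; C5-N3 drops to a double bond and C6-C2 drops to a single bond. The step drawn here, read from left to right, is a 1,3-dipolar cycloaddition of a nitrile sulfide to an alkene.

The nitrile sulfide `FC(F)[C:5]#[N+:3][S-:4]` is a chain of three heavy atoms, C5, N3 and S4. C5 carries a difluoromethyl group and is joined by a triple bond to N3. N3 bears the formal positive charge and is singly bonded to S4, which bears the formal negative charge and has no other neighbour. C5 and S4 are the two ends of this unit, and they take up the new bonds.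

The alkene `CC(=O)O[C:6]1=[CH:2]CCC1` is a cyclopentene, a five-membered carbon ring whose one double bond is C6-C2. C6 carries the acetoxy group through its ester oxygen and has no hydrogen; C2 carries one hydrogen. The other three ring atoms are methylene groups. The labels pair C5 with C6, the carbon with the acetoxy group, and S4 with C2, the carbon with the hydrogen.

The product `CC(=O)O[C@@:6]12CCC[C@@H:2]1[S:4][N:3]=[C:5]2C(F)F` holds a new five-membered ring of C5, N3, S4, C2 and C6, fused to the carbocycle along C6-C2. C6 now bears the acetoxy oxygen, C5, C2 and a ring methylene; C2 bears its hydrogen and S4; S4 stands between C2 and N3. The formal charges on N3 and S4 are gone, and C6 and C2 are stereocentres as drawn.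

Geometries from B3LYP-D3(BJ)/def2-SVP; on them electronic energies in the gas phase, barriers from the complex of the two partners. Counted from the separated molecules this step's barrier at B3LYP-D3(BJ)/def2-SVP is 0.8 kcal/mol: the two first bind to a complex 10.1 kcal/mol below them, and it is from that complex that the climb to the saddle point starts; so the barriers here count from it. The depth of the complex is no sharp number here: in a double-zeta basis close partners borrow each other's basis functions, and that lowers both the complex and the transition state by a few kcal/mol against the separated molecules. +0.7 kcal/mol: by so much this step's barrier moves from B3LYP-D3(BJ)/def2-SVP, 10.9 kcal/mol, to B3LYP-D3(BJ)/def2-TZVP, 11.6 kcal/mol. Among the 667 steps of its class computed alike the median move is +0.7 kcal/mol; between +0.1 kcal/mol and +1.1 kcal/mol lie eight of ten: this step lies inside that span. For a next step of this class computed alike: add the class's median to the barrier at B3LYP-D3(BJ)/def2-SVP and allow for 0.6 kcal/mol: in eight of ten or more of these steps the sum lay that near the barrier at B3LYP-D3(BJ)/def2-TZVP. On this step itself 10.9 kcal/mol with the median added gives 11.6 kcal/mol, 0.0 kcal/mol from the 11.6 kcal/mol at B3LYP-D3(BJ)/def2-TZVP: within that allowance; taken as it is, the barrier at B3LYP-D3(BJ)/def2-SVP misses that at B3LYP-D3(BJ)/def2-TZVP by 0.7 kcal/mol; this step is itself among the 667 steps counted.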